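`COB(OC)/[CH:9]=[CH:2]/[CH:4]=[CH2:5].O=[N+]([O-])[C:8]#[C:6]C(F)(F)F`

Two bonds have to be made, C5-C8 and C9-C6, and none has to be broken outright, as the drawn reaction makes plain: `COB(OC)/[CH:9]=[CH:2]/[CH:4]=[CH2:5].O=[N+]([O-])[C:8]#[C:6]C(F)(F)F>>COB(OC)[C@@H:9]1[CH:2]=[CH:4][CH2:5][C:8]([N+](=O)[O-])=[C:6]1C(F)(F)F`. The step drawn here, read from left to right, is a Diels-Alder reaction with an alkyne as the dienophile.

The four-carbon partner is an open chain with two double bonds, C5-C4 and C2-C9, joined through the single bond C4-C2. C5 is a bare methylene end. C9, the other end of the chain, carries one hydrogen and a boron atom, and that boron bears two methoxy groups. The second molecule is an alkyne with no hydrogen on it. Its carbon C8 carries a nitro group, with a formal plus charge on nitrogen and a formal minus charge on one oxygen, and its carbon C6 carries a trifluoromethyl group.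

The product is a single molecule built on a six-membered ring of carbon atoms, running C9, C2, C4, C5, C8, C6 and back to C9. In that ring C5-C4 drops to a single bond, C2-C9 drops to a single bond, and C4-C2 rises to a double bond. C8-C6, a triple bond in the alkyne, drops to a double bond. The nitro group now sits on the ring carbon bonded to the methylene carbon C5, and the trifluoromethyl group on the ring carbon bonded to C9. C9 now holds four different partners, namely hydrogen, boron, C2 and C6, and it is drawn as a stereocentre of one defined hand.

A reaction energy is the difference between the separate, relaxed molecules of the two sides; electronic energies in the gas phase are used throughout; the two levels differ in how the energy is computed, not in the structures: the geometries are those of B3LYP-D3(BJ)/def2-SVP. From B3LYP/def2-SVP to B3LYP-D3(BJ)/def2-SVP this step's reaction energy goes from -74.0 kcal/mol to -85.5 kcal/mol: the reaction energy shifts by -11.5 kcal/mol. Over 393 counted steps of this class, shifts run from -11.8 kcal/mol to -7.0 kcal/mol in eight cases of ten, with a median of -9.3 kcal/mol; this step is not among those counted; it lies inside that span. With a further step of this class in hand, its reaction energy at B3LYP/def2-SVP less 9.3 kcal/mol stands for the one at B3LYP-D3(BJ)/def2-SVP, give or take 2.5 kcal/mol, as far as that span reaches from the median; what the margin covers is the shift's spread among the counted steps, not the error of either level. Worked on this step, -74.0 kcal/mol less 9.3 kcal/mol makes -83.3 kcal/mol, where B3LYP-D3(BJ)/def2-SVP gives -85.5 kcal/mol; the difference, 2.2 kcal/mol, is inside the margin; without the median shift the two values lie 11.5 kcal/mol apart.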